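The ring of atoms in which the bonds change can be read from the reaction as drawn, `C[C:1](C)=[N+:9]=[N-:7].C/[CH:4]=[CH:8]/[N+](=O)[O-]>>C[C:1]1(C)[N:9]=[N:7][C@@H:8]([N+](=O)[O-])[C@@H:4]1C`. Five atoms carry labels in it: C1, N9 and N7 belong to the diazo compound, C4 and C8 to the nitroalkene. At the saddle point these reacting atoms form a ring of five atoms.

C1 is the carbon of the diazo unit and bears two methyl groups. It is drawn double-bonded to N9, which carries a positive formal charge, and N9 is drawn double-bonded to the terminal N7, which carries a negative one. In the alkene, C4 bears a methyl group and a hydrogen, C8 bears the nitro group and a hydrogen, and the drawing places the methyl and nitro groups across C4-C8 from each other. The atoms of the nitro group carry no labels, and the drawing keeps that group whole on both sides of the arrow.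

Reading round the ring gives the connections of the product. C1 meets C4, so C1-C4 forms; N7 meets C8, so N7-C8 forms. Of the two new bonds, one joins carbon to carbon and the other joins the terminal nitrogen to carbon. C1 then has four neighbours, its two methyl groups, C4 and N9, and C1-N9 drops to a single bond. C4-C8 drops to a single bond as well, which leaves C4 and C8 with four neighbours each. N9-N7 is drawn double on both sides of the arrow, and N9 and N7 carry no formal charge in the product. That product is a pyrazoline whose ring joins three carbons and two nitrogens. All of this can be read from the drawing. How high the barrier stands is a question for the calculation.

No structure was relaxed in a solvent: each number there rests on single points at the gas-phase geometries and is set against the gas phase; energies are electronic, at B3LYP-D3(BJ)/def2-SVP, the barrier counted from the complex of the two partners; 0.5 kcal/mol or less counts as about the same. For this step the calculation gives a barrier of 10.1 kcal/mol in the gas phase. In acetonitrile the conductor-like model lowers the barrier by 1.6 kcal/mol and SMD lowers it by 1.2 kcal/mol. In toluene the conductor-like model lowers the barrier by 0.8 kcal/mol and SMD lowers it by 0.3 kcal/mol: the second counts as about the same as in the gas phase. Acetonitrile leaves the barrier 0.8 kcal/mol below where toluene leaves it, both in the conductor-like model. The charges are IAO charges. The labelled atoms are C1, N9 and N7 of the diazo unit and C4 and C8 of the alkene: at them C1-C4 forms, N7-C8 forms, C1-N9 drops to a single bond and C4-C8 drops to a single bond. The labelled atoms bear 0.11 e less charge, whatever its sign, at the transition state than at the reactant end of the path. In every 100 steps computed alike whose labelled atoms bear over 0.10 e less charge, signs aside, at the transition state, acetonitrile in the conductor-like model lowers the barrier in 31, raises it in 33 and leaves it about the same in 36: this step belongs to the 31 with the lower barrier; in SMD acetonitrile lowers this step's barrier.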